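Question: for the reaction `O[C-:3]=[NH2+:8].CC(N)N[CH3:1]>>CC(N)N[CH2:1][CH:3](O)[NH2:8]`, how high is the barrier, how long are the changing bonds to hydrogen at the transition state, and where between the two sides does that transition state stand?

The forecaster thought first of an insertion of the carbon C3 into a bond to hydrogen of the methyl group on nitrogen. The forecaster reasoned that the amino group and the hydroxy group on C3 each feed a lone pair into the formally empty orbital of that carbon. It reasoned that this orbital would then be poorly able to accept the electron density of C1-H1, so the insertion should cost considerable effort. The forecaster argued that the amine nitrogen next to C1 should weaken C1-H1 somewhat, and that this would help only slightly. It expected attractive contacts between the two reactants to take a further small amount off the barrier. The forecaster concluded that the barrier would be high. For the geometry, the forecaster pictured H1 roughly equally shared between C1 and C3, with C1-H1 expected to be stretched substantially. The forecaster judged that a hydrogen so placed, with a high barrier despite an expected release of energy, should mean a central transition state.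

The structures as drawn say this much. In the reactants, `O[C-:3]=[NH2+:8]` and `CC(N)N[CH3:1]`, H1 is bonded to C1, and C3 carries the hydroxy group and N8. In the product, `CC(N)N[CH2:1][CH:3](O)[NH2:8]`, C1-H1 breaks, while C3-H1 forms and C3-C1 forms. The three reacting atoms C1, C3 and H1 make up a ring of three atoms at the transition state.

The saddle point and the energies are the RGD1 data set's: electronic energies at B3LYP-D3/TZVP in the gas phase, each side as the set optimised it, each molecule on its own. The set assigned the saddle point to this reaction with a trained classifier and reports no path followed from it at a DFT level. Bond orders (Wiberg, IAO basis) and IAO charges are ours, at B3LYP-D3(BJ)/def2-SVP on the set's geometries.

The hydrogen is taken up to begin with. The optimised saddle point has C3-H1 measuring 1.12 Å at the transition state. On this new bond to hydrogen, the forecast of 1.28 Å for C3-H1 came out 0.16 Å too long. Its bond order completes the description: the calculation finds a C3-H1 bond order of 0.80, and C3-H1 stands at 85% of its change in bond order.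

The bond that breaks comes next. The same geometry shows C1-H1 measuring 1.86 Å. The forecast of 1.40 Å for C1-H1 came out 0.46 Å too short. This goes with a C1-H1 bond order of 0.14, and C1-H1 stands at 86% of its change in bond order.

Then the carbon-carbon bond. The saddle point has C3-C1 measuring 2.51 Å, with a C3-C1 bond order of 0.43. In terms of shares, C3-C1 stands at 46% of its change in bond order. Set against the two bonds to hydrogen, C3-H1 is further along than C3-C1 at the transition state, and at the transition state, C3-C1 is less advanced than C1-H1. The bond from C3 to nitrogen shows a C3-N8 bond order of 1.34 at the transition state.

For the three bonds as a group, on average the three forming and breaking bonds stand at 73% of their change in bond order. As to where the saddle point stands between the two sides, the blind forecast that the transition state would be central does not hold: the transition state is late.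

The energies remain. The step has a reaction energy of -47.9 kcal/mol. For the way back there is a reverse barrier of 73.1 kcal/mol above the product. In the forward direction the computed result is a 25.2 kcal/mol barrier above the separate reactants. Concerning that height, the blind forecast of 38.0 kcal/mol for the barrier came out 12.8 kcal/mol too high.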